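The groups on and next to the reacting atoms can be read straight off the drawing: `CC(=O)N[CH2:8][CH2:4][Se@@:5](C)=[O:9]>>CC(=O)N[CH:8]=[CH2:4].C[Se:5][OH:9]`. As drawn, from left to right, this step is a selenoxide syn elimination. On the left stands one molecule, an acetamide whose nitrogen carries a two-carbon chain. C8 is the chain carbon on that nitrogen, and H8 is one of its hydrogens. C4 is the chain carbon on selenium. Se5 bears a methyl group and is drawn with a double bond to O9; it is also drawn as a stereocentre. On the right stand two molecules. One is an acetamide whose nitrogen carries a vinyl group, made up of C8 and C4. The other is a small selenium compound in which O9, singly bonded to Se5, holds H8, and Se5 is drawn with no stereocentre. H8-O9 is the new bond. H8-C8 and C4-Se5 are gone, and C8-C4 rises to a double bond. Each reaction energy is the difference between the separate, relaxed molecules of the two sides: what the product side has, less what the reactant side has; everything here is at B3LYP-D3(BJ)/def2-SVP in the gas phase, the geometries and harmonic frequencies too; throughout this class one molecule becomes two; free energies are for ideal gases at 298.15 K, each species at 1 atm. This step has an electronic reaction energy of 0.1 kcal/mol; in free energy it stands at -15.9 kcal/mol: a correction of -16.0 kcal/mol. One molecule ends as two, so vibration has turned into free motion: the entropy term alone comes to -14.2 kcal/mol; beside the entropy term stands -1.8 kcal/mol of zero-point energy and thermal enthalpy. Class aside, over 8,144 computed steps in which one molecule becomes two, none larger than 24 non-hydrogen atoms, the corrections have their median at -15.1 kcal/mol; -17.1 kcal/mol to -13.3 kcal/mol holds four in five; where no class is known, take 15.1 kcal/mol off the electronic reaction energy and keep a margin of 2.0 kcal/mol. The margin is too narrow for some kinds of splitting, though, which take off about 18 kcal/mol. Set apart as this class, 106 counted steps show a median correction of -15.1 kcal/mol, with -16.4 kcal/mol to -14.1 kcal/mol for four in five; the step told here stands inside that range. To estimate the reaction energy in free energy of a further step of this class, take 15.1 kcal/mol off its electronic reaction energy and allow 1.3 kcal/mol, as far as that range reaches from the median; such a margin covers the correction alone and says nothing of how accurate either reaction energy is. For this step the coarser estimate is -15.0 kcal/mol, the computed value -15.9 kcal/mol: 0.9 kcal/mol away, inside the coarser rule's margin of 2.0 kcal/mol. By the class's median, 0.1 kcal/mol less 15.1 kcal/mol, the estimate for this step is -15.0 kcal/mol: a gap of 0.9 kcal/mol to the computed -15.9 kcal/mol, inside the class's margin of 1.3 kcal/mol; on this step neither rule is the closer.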